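I start with the bonds in `C[C:1]([O:9][CH2:8][C:5](F)=[CH2:7])=[S:3]>>C[C:1](=[O:9])[S:3][CH2:7][C:5](F)=[CH2:8]`. S3-C7 forms and O9-C8 breaks. That is my pair: one new bond, one lost. I read the rest off the drawing too. C1-O9 rises to a double bond, S3-C1 drops to a single bond, C8-C5 rises to a double bond, and C5-C7 drops to a single bond. I list the atoms that take part: S3, C1, O9, C8, C5 and C7. At the transition state they form a ring of six atoms, a chair. The step drawn here, read from left to right, is a [3,3] rearrangement of an O-allylic thiono compound to the S-allylic thiolo compound, drawn as one step.

Now my questions. How high is the barrier at this one saddle point? Is that a single number, or does it move with the kind of energy, the level and the medium? And where does the step end?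

I need a setting before I quote anything. The setting, unless another is named: electronic energy, ωB97M-V/def2-TZVP//B3LYP-D3(BJ)/def2-SVP, the gas phase, with a barrier measured from the reactant at its lowest located minimum. My starting figure is a barrier of 37.5 kcal/mol at ωB97M-V/def2-TZVP//B3LYP-D3(BJ)/def2-SVP in the gas phase, in electronic energy, above the reactant at its lowest located minimum.

Now I walk through the kinds of energy, one at a time. With zero-point energy I write down a barrier of 35.8 kcal/mol at ωB97M-V/def2-TZVP//B3LYP-D3(BJ)/def2-SVP in the gas phase, in electronic energy with zero-point energy, above the reactant at its lowest located minimum. The enthalpy of activation is the difference in heat content between the saddle point and the reactant at constant pressure. For this step I note a barrier of 35.6 kcal/mol at ωB97M-V/def2-TZVP//B3LYP-D3(BJ)/def2-SVP in the gas phase, in enthalpy, above the reactant at its lowest located minimum. Free energy comes next, and I have a barrier of 36.5 kcal/mol at ωB97M-V/def2-TZVP//B3LYP-D3(BJ)/def2-SVP in the gas phase, in free energy (harmonic, 1 atm), above the reactant at its lowest located minimum. Treating the low modes differently, I have a barrier of 36.2 kcal/mol at ωB97M-V/def2-TZVP//B3LYP-D3(BJ)/def2-SVP in the gas phase, in free energy (low modes after Grimme, 1 atm), above the reactant at its lowest located minimum. The standard state is the last switch. The harmonic value is a barrier of 36.5 kcal/mol at ωB97M-V/def2-TZVP//B3LYP-D3(BJ)/def2-SVP in the gas phase, in free energy (harmonic, 1 M), above the reactant at its lowest located minimum. The other treatment gives a barrier of 36.2 kcal/mol at ωB97M-V/def2-TZVP//B3LYP-D3(BJ)/def2-SVP in the gas phase, in free energy (low modes after Grimme, 1 M), above the reactant at its lowest located minimum.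

Now the level of theory. Level after level on the same structures (the saddle point and the minima on both sides, from B3LYP-D3(BJ)/def2-SVP), the barrier in electronic energy above the reactant at its lowest located minimum in the gas phase reads 32.9 kcal/mol at B3LYP-D3(BJ)/def2-SVP, 33.6 kcal/mol at B3LYP/6-31G(d), 38.6 kcal/mol at M06-2X/def2-TZVP, 36.2 kcal/mol at PBE0-D3(BJ)/def2-SVP and 37.5 kcal/mol at ωB97M-V/def2-TZVP. I take each one against the level of the geometries. In electronic energy in the gas phase, the change from B3LYP-D3(BJ)/def2-SVP to B3LYP/6-31G(d)//B3LYP-D3(BJ)/def2-SVP moves the barrier, counted from the reactant at its lowest located minimum, by 0.7 kcal/mol: the two values count as about the same. Next, in electronic energy in the gas phase, the change from B3LYP-D3(BJ)/def2-SVP to M06-2X/def2-TZVP//B3LYP-D3(BJ)/def2-SVP raises the barrier, counted from the reactant at its lowest located minimum, by 5.7 kcal/mol. Then, in electronic energy in the gas phase, the change from B3LYP-D3(BJ)/def2-SVP to PBE0-D3(BJ)/def2-SVP//B3LYP-D3(BJ)/def2-SVP raises the barrier, counted from the reactant at its lowest located minimum, by 3.3 kcal/mol.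

Two solvents remain, each with two continuum models. For one solvent, going from the gas phase to a conductor-like polarizable continuum model of toluene at B3LYP-D3(BJ)/def2-SVP, in electronic energy, lowers the barrier, counted from the reactant at its lowest located minimum, by 1.7 kcal/mol. With its second model, going from the gas phase to the SMD (solvation model based on density) continuum model of toluene at B3LYP-D3(BJ)/def2-SVP, in electronic energy, lowers the barrier, counted from the reactant at its lowest located minimum, by 1.4 kcal/mol. For the other solvent, going from the gas phase to a conductor-like polarizable continuum model of acetonitrile at B3LYP-D3(BJ)/def2-SVP, in electronic energy, lowers the barrier, counted from the reactant at its lowest located minimum, by 3.3 kcal/mol. With its second model, going from the gas phase to the SMD (solvation model based on density) continuum model of acetonitrile at B3LYP-D3(BJ)/def2-SVP, in electronic energy, lowers the barrier, counted from the reactant at its lowest located minimum, by 3.3 kcal/mol.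

Where does the step lead? The geometries' own level gives a reaction energy of -13.5 kcal/mol at B3LYP-D3(BJ)/def2-SVP in the gas phase, in electronic energy, between the minima at the two ends of the path. My setting gives a reaction energy of -14.8 kcal/mol at ωB97M-V/def2-TZVP//B3LYP-D3(BJ)/def2-SVP in the gas phase, in electronic energy, between the minima at the two ends of the path.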